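Two bonds have to form in `Br[C:8]([CH:9]=[CH2:7])=[CH2:2].Fc1cccc(C[CH:1]=[O:3])c1>>Fc1cccc(C[C@@H:1]2[CH2:7][CH:9]=[C:8](Br)[CH2:2][O:3]2)c1`: C7-C1 and C2-O3. Nothing is broken outright. C1-O3 drops to a single bond, C7-C9 and C8-C2 each drop to a single bond, and C9-C8 rises to a double bond. Reading the partners: the diene `[CH2:7]=[CH:9][C:8](=[CH2:2])Br` carries its bromine on C8 and has C2 and C7 as its two ends, while `[O:3]=[CH:1]Cc1cccc(F)c1` brings C1 and O3, with a methylene group linking C1 to the fluorinated benzene ring. In `Fc1cccc(C[C@@H:1]2[CH2:7][CH:9]=[C:8](Br)[CH2:2][O:3]2)c1`, the six-membered ring runs O3, C1, C7, C9, C8, C2, and the bromine stays on C8.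

As drawn, from left to right, this step is a hetero-Diels-Alder reaction of a diene with a heterodienophile.

At the saddle point the reacting atoms form a ring of six atoms, and the shape is exo. The saddle point and the minima on both sides were optimised at B3LYP-D3(BJ)/def2-SVP; every other level here is a single point on those structures. Open questions for these notes: how high is the barrier at each level, how far does the number differ from level to level, and what reaction energy does each level give?

Convention for these notes: unless something else is named, an energy here is an electronic energy at B3LYP-D3(BJ)/def2-SVP in the gas phase and a barrier is counted from the separated molecules.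

For the geometry's own level, the calculation gives a 19.6 kcal/mol barrier in electronic energy above the separated molecules at B3LYP-D3(BJ)/def2-SVP in the gas phase. The first single point comes to a 17.8 kcal/mol barrier in electronic energy above the separated molecules at PBE0-D3(BJ)/def2-SVP//B3LYP-D3(BJ)/def2-SVP in the gas phase. The second single point stands at a 26.0 kcal/mol barrier in electronic energy above the separated molecules at ωB97M-V/def2-TZVP//B3LYP-D3(BJ)/def2-SVP in the gas phase.

Now the reaction energies. The geometry's own level has a reaction energy that comes to -29.7 kcal/mol in electronic energy between the separate, relaxed molecules of the two sides at B3LYP-D3(BJ)/def2-SVP in the gas phase. The first single point has a reaction energy that comes to -38.2 kcal/mol in electronic energy between the separate, relaxed molecules of the two sides at PBE0-D3(BJ)/def2-SVP//B3LYP-D3(BJ)/def2-SVP in the gas phase. The second single point has a reaction energy that comes to -29.4 kcal/mol in electronic energy between the separate, relaxed molecules of the two sides at ωB97M-V/def2-TZVP//B3LYP-D3(BJ)/def2-SVP in the gas phase.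

Next, the shifts against the geometry's own level, taken in the same order. For the first single point, from B3LYP-D3(BJ)/def2-SVP to PBE0-D3(BJ)/def2-SVP//B3LYP-D3(BJ)/def2-SVP the barrier, counted from the separated molecules, falls by 1.8 kcal/mol; both barriers are in electronic energy in the gas phase. And for the second, from B3LYP-D3(BJ)/def2-SVP to ωB97M-V/def2-TZVP//B3LYP-D3(BJ)/def2-SVP the barrier, counted from the separated molecules, rises by 6.4 kcal/mol; both barriers are in electronic energy in the gas phase.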